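`O[CH:6](O)[NH2:8].N[N:1]=[CH2:5]`

Two hydrogens have to change hands. C6-H6 breaks and H6-C5 forms; N8-H8 breaks and H8-N1 forms. That can be read straight off the two reactants, `O[CH:6](O)[NH2:8]` and `N[N:1]=[CH2:5]`. In the aminodiol, C6 carries two hydroxyl groups, the hydrogen H6 and the nitrogen N8, and N8 carries H8. In the hydrazone, N1 is doubly bonded to the methylene carbon C5 and also carries an amino group. As H6 goes to C5 and H8 goes to N1, C5-N1 drops to a single bond and C6-N8 rises to a double bond. The products are `[NH:8]=[C:6](O)O` and `[CH3:5][NH:1]N`. At the saddle point the reacting atoms form a ring of six: C6, H6, C5, N1, H8 and N8.

What has to be known before any barrier can be quoted? The convention comes ahead of the number: energies are given in electronic energy at B3LYP-D3(BJ)/def2-SVP in the gas phase, unless something else is named, and a barrier is counted from the separated molecules. The saddle point and the minima on both sides were optimised at B3LYP-D3(BJ)/def2-SVP, and each of the two other levels is a single point on those structures.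

How much does the barrier move when the level is changed and the structures are kept? Which way does it move? Do the two other levels move it by the same amount? These are questions that only the calculation can settle, and the shifts come ahead of the barriers.

For the step to the one level, set against B3LYP-D3(BJ)/def2-SVP, M06-2X/def2-TZVP//B3LYP-D3(BJ)/def2-SVP raises the barrier, counted from the separated molecules, by 9.9 kcal/mol, both in electronic energy in the gas phase. For the step to the other, set against B3LYP-D3(BJ)/def2-SVP, ωB97M-V/def2-TZVP//B3LYP-D3(BJ)/def2-SVP raises the barrier, counted from the separated molecules, by 10.6 kcal/mol, both in electronic energy in the gas phase.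

What, then, are the reaction energies, level by level? For the geometry's own level the calculation gives a reaction energy of -7.0 kcal/mol in electronic energy between the separate, relaxed molecules of the two sides at B3LYP-D3(BJ)/def2-SVP in the gas phase. Next comes a reaction energy of -7.4 kcal/mol in electronic energy between the separate, relaxed molecules of the two sides at M06-2X/def2-TZVP//B3LYP-D3(BJ)/def2-SVP in the gas phase. The third value is a reaction energy of -7.7 kcal/mol in electronic energy between the separate, relaxed molecules of the two sides at ωB97M-V/def2-TZVP//B3LYP-D3(BJ)/def2-SVP in the gas phase.

And how high does the ring of six atoms stand above the two reactants at each of the three levels? According to the calculation, keeping the structures of the saddle point and of the minima on both sides as B3LYP-D3(BJ)/def2-SVP gave them, the barrier in electronic energy above the separated molecules in the gas phase is 33.1 kcal/mol at B3LYP-D3(BJ)/def2-SVP, 43.0 kcal/mol at M06-2X/def2-TZVP and 43.7 kcal/mol at ωB97M-V/def2-TZVP.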